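The nitro group and an ethyl group share one ring carbon in `C[CH2:4][C:6]1([N+:9](=[O:1])[O-:7])CCCCC1`: C6, a member of a six-membered carbocycle, carries N9 and C4 besides its two ring neighbours and bears no hydrogen. C4 is the methylene carbon of the ethyl group, with a methyl group, H4 and a second hydrogen on it. N9 carries a formal positive charge, with a double bond to O1 and a single bond to O7, which bears the formal negative charge. The reaction as drawn is `C[CH2:4][C:6]1([N+:9](=[O:1])[O-:7])CCCCC1>>C[CH:4]=[C:6]1CCCCC1.[N:9](=[O:1])[OH:7]`. The step drawn here, read from left to right, is a five-centre loss of nitrous acid from a nitroalkane. Along the bonds of the reactant, H4, C4, C6, N9 and O7 stand in an unbroken chain, with H4 and O7 at its two ends. Two bonds break, H4-C4 and C6-N9, and one forms, H4-O7, joining those two ends. C4-C6 rises to a double bond in `C[CH:4]=[C:6]1CCCCC1`, where C4 now bears one hydrogen and C6 no heteroatom. The second product, `[O:1]=[N:9][OH:7]`, is nitrous acid with the former H4 on O7, and neither N9 nor O7 has a formal charge there. On geometries from B3LYP-D3(BJ)/def2-SVP throughout: electronic energies in the gas phase, with barriers from the reactant at its lowest located minimum. 41.7 kcal/mol at B3LYP-D3(BJ)/def2-SVP, 39.7 kcal/mol at B3LYP-D3(BJ)/def2-TZVP: this step's barrier moves by -2.0 kcal/mol between the two. In its class 94 steps are computed alike, median move -1.6 kcal/mol; the middle eight tenths reach from -2.5 kcal/mol to -0.7 kcal/mol: this step lies inside that span. On a next step computed alike the B3LYP-D3(BJ)/def2-SVP barrier and the class's median together estimate the barrier that B3LYP-D3(BJ)/def2-TZVP would give, allowance 0.9 kcal/mol: in the class itself that held for eight of ten or more of the steps. With nothing added this step's barriers at B3LYP-D3(BJ)/def2-SVP and at B3LYP-D3(BJ)/def2-TZVP lie 2.0 kcal/mol apart; the sum comes to 40.1 kcal/mol with the median, 0.4 kcal/mol away: within the allowance. None of the 94 steps counted is this step.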